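`CCC[C:5]#[N+:6][S-:3].c1coc([CH:7]=[CH2:8])c1`

Let us put the two reactions on the board and read them as drawn. The first molecule is the same in both, `CCC[C:5]#[N+:6][S-:3]`: a propyl chain on C5, then N6, then S3 at the end. It meets an alkene with a bare methylene end at C8 and one group on C7. In one member that group is a 2-furyl ring, `[CH2:8]=[CH:7]c1ccco1`; in the other it is a methylthio group, `[CH2:8]=[CH:7]SC`. Two bonds form, C5-C7 and S3-C8, so the one change we have made sits directly on a reacting atom.

What should that change do? From the structures alone, the group on C7 should matter through the charge or radical character that would develop at C7 as the alkene distorts. The forecaster reasoned that a 2-furyl ring would spread that character over its extended pi system. It reasoned that the ring would strengthen orbital interaction with the other molecule in both directions. The forecaster expected a methylthio group to offer only a single sulfur lone pair and to respond in one direction alone. The forecaster concluded that the 2-furyl member would have the lower barrier and guessed a definite gap between the two.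

Energies are given in electronic energy at ωB97M-V/def2-TZVP//B3LYP-D3(BJ)/def2-SVP in the gas phase, unless something else is named, and a barrier is counted from the separated molecules. The direction of the effect comes with the two barriers. The blind forecast that the 2-furyl member would have the lower barrier holds: the barrier in electronic energy above the separated molecules at ωB97M-V/def2-TZVP//B3LYP-D3(BJ)/def2-SVP in the gas phase for the methylthio member, 10.9 kcal/mol, is higher than that for the 2-furyl member, 7.2 kcal/mol. How wide is the gap? The blind forecast of 1.5 kcal/mol for the gap by which the 2-furyl member would lie below the other, both barriers taken in electronic energy above the separated molecules at ωB97M-V/def2-TZVP//B3LYP-D3(BJ)/def2-SVP in the gas phase, came out 2.2 kcal/mol too small. Across the pair, then, the barrier in electronic energy above the separated molecules at ωB97M-V/def2-TZVP//B3LYP-D3(BJ)/def2-SVP in the gas phase of the 2-furyl member lies 3.7 kcal/mol below that of the methylthio member.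

Now we look at each transition state, bond by bond. Bond orders are Wiberg bond orders in the IAO basis and charges are IAO charges, at B3LYP-D3(BJ)/def2-SVP. The group sits on C7, and we begin with C5-C7. The methylthio member shows a C5-C7 distance of 2.22 Å at the transition state of the methylthio member, and the 2-furyl member shows a C5-C7 distance of 2.25 Å at the transition state of the 2-furyl member. At the methylene end we come to S3-C8. S3-C8 at the transition state of the methylthio member, 2.67 Å, is longer than that bond at the transition state of the 2-furyl member, 2.59 Å. How evenly do the two bonds move in each member? C5-C7 and S3-C8 are about equally far along at the transition state of the methylthio member, and S3-C8 and C5-C7 are about equally far along at the transition state of the 2-furyl member. As for the position along the path, the transition state is early in both members.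

Next we put charges on the drawing, with C7 again at the head of the list. The charge on C7 at the transition state of the 2-furyl member, -0.19 e, is more positive than that at the transition state of the methylthio member, -0.27 e. S3 is the atom at the other new bond. The charge on S3 at the transition state of the 2-furyl member, 0.03 e, is more positive than that at the transition state of the methylthio member, 0.00 e. For C5 and C8 one line will do: the two members are about the same in the charge on C5 and the charge on C8, all at the transition state.

Where does the step end? We draw the two products, `CCCC1=NSC[C@H]1c1ccco1` and `CCCC1=NSC[C@@H]1SC`. The reaction energy in electronic energy between the separate, relaxed molecules of the two sides at ωB97M-V/def2-TZVP//B3LYP-D3(BJ)/def2-SVP in the gas phase for the 2-furyl member, -47.0 kcal/mol, is higher than that for the methylthio member, -48.8 kcal/mol. Going back to the barriers, the barrier in electronic energy above the separated molecules at B3LYP-D3(BJ)/def2-SVP in the gas phase for the 2-furyl member, 3.1 kcal/mol, is lower than that for the methylthio member, 5.6 kcal/mol.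

Does the barrier go along with the S3-C8 distance at the transition state in this pair?

In this pair the lower barrier in electronic energy above the separated molecules at ωB97M-V/def2-TZVP//B3LYP-D3(BJ)/def2-SVP in the gas phase goes with the shorter S3-C8 distance at the transition state.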